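Read the two molecules as drawn. `[CH2:9]=[N+:5]=[N-:2]` is a chain of three heavy atoms, with the methylene carbon C9 at one end and N2 at the other. `O=C1C=CC(=O)N1C[CH:7]=[CH2:8]` carries two carbon-carbon double bonds: one inside the five-membered imide ring, between the two carbonyl groups, and one in the allyl arm, C7-C8. A methylene group stands between C7 and the imide nitrogen, and C8 is the open end of the chain.

Which bonds must change? C9-C7 forms and N2-C8 forms, so a new five-membered ring closes in `O=C1C=CC(=O)N1C[C@H:7]1[CH2:9][N:5]=[N:2][CH2:8]1`. The imide ring is drawn alike on both sides.

How high would the climb be? The forecaster reasoned that the methylene spacer cuts the allyl double bond off from conjugation with the imide. It thought that this alkene would behave like a simple monosubstituted olefin, so that it expected only weak electronic help. The forecaster judged that the barrier should lie in the normal range for such a pair, and that the substituent on C7 would add a small cost.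

What of the energy released? The forecaster argued that two pi bonds would be traded for two sigma bonds in an unstressed ring, so it expected a strongly negative reaction energy.

A convention is needed now: barriers are counted from the separated molecules; unless something else is named they are given in electronic energy, in the gas phase, at ωB97M-V/def2-TZVP//B3LYP-D3(BJ)/def2-SVP. The saddle point, where the reacting atoms form a ring of five, lies at a barrier in electronic energy above the separated molecules at ωB97M-V/def2-TZVP//B3LYP-D3(BJ)/def2-SVP in the gas phase that comes to 15.0 kcal/mol. On this height, the blind forecast of 16.0 kcal/mol for the barrier in electronic energy above the separated molecules at ωB97M-V/def2-TZVP//B3LYP-D3(BJ)/def2-SVP in the gas phase lies 1.0 kcal/mol over the calculated value and counts as a hit. For the energy between the two sides, the blind forecast of -35.0 kcal/mol for the reaction energy in electronic energy between the separate, relaxed molecules of the two sides at ωB97M-V/def2-TZVP//B3LYP-D3(BJ)/def2-SVP in the gas phase lies 6.0 kcal/mol over the calculated value.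

What does another kind of energy do to this number? As a start, going from electronic energy to electronic energy with zero-point energy at B3LYP-D3(BJ)/def2-SVP in the gas phase raises the barrier, counted from the separated molecules, by 2.3 kcal/mol.

The enthalpy of activation is the gap in enthalpy between the saddle point and the starting molecules, with the vibrational and thermal terms of both counted in. For it, going from electronic energy to enthalpy at B3LYP-D3(BJ)/def2-SVP in the gas phase raises the barrier, counted from the separated molecules, by 1.1 kcal/mol. With free energy the same saddle point has a barrier in free energy (low modes after Grimme, 1 atm) above the separated molecules at ωB97M-V/def2-TZVP//B3LYP-D3(BJ)/def2-SVP in the gas phase that comes to 29.7 kcal/mol. At the other standard state it has a barrier in free energy (low modes after Grimme, 1 M) above the separated molecules at ωB97M-V/def2-TZVP//B3LYP-D3(BJ)/def2-SVP in the gas phase that comes to 27.8 kcal/mol.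

What do other levels give on the same geometries? Set side by side, keeping the structures of the saddle point and of the minima on both sides as B3LYP-D3(BJ)/def2-SVP gave them, the barrier in electronic energy above the separated molecules in the gas phase is 10.4 kcal/mol at B3LYP-D3(BJ)/def2-SVP, 13.6 kcal/mol at B3LYP-D3(BJ)/def2-TZVP, 9.7 kcal/mol at PBE0-D3(BJ)/def2-SVP, 13.6 kcal/mol at ωB97X-D/def2-SVP and 15.0 kcal/mol at ωB97M-V/def2-TZVP.

What does a medium do? For acetonitrile, going from the gas phase to the SMD (solvation model based on density) continuum model of acetonitrile at B3LYP-D3(BJ)/def2-SVP, in electronic energy, raises the barrier, counted from the separated molecules, by 1.1 kcal/mol. For toluene, going from the gas phase to the SMD (solvation model based on density) continuum model of toluene at B3LYP-D3(BJ)/def2-SVP, in electronic energy, moves the barrier, counted from the separated molecules, by 0.5 kcal/mol, which counts as about the same.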